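In `N[C@@H:4]([OH:6])[CH2:3][OH:8]>>N[C@H:4]([OH:8])[CH2:3][OH:6]`, the reacting carbon C4 carries an amino group, a hydrogen and the hydroxyl oxygen O6, and its neighbour C3, a methylene carbon, carries the hydroxyl oxygen O8. The bonds that change in this step: two carbon-oxygen bonds form and two carbon-oxygen bonds break; the members of its class, steps that start from one molecule, drawn from two public data sets and recomputed here, share this pattern. Of a structure only the changing bonds, and which of them have an atom in common, decide on membership; 9 non-hydrogen atoms is the largest member's size. The reactant is an open two-carbon chain with no ring as drawn, and each of its two oxygens bears one hydrogen. C4 holds four different substituents and is a stereocentre; C3, with its two hydrogens, is none. C4-O6 breaks and C3-O6 forms, which moves O6 from C4 to C3. C3-O8 breaks and C4-O8 forms, which moves O8 from C3 to C4. At the saddle point the reacting atoms C3, O6, C4 and O8 form a ring of four atoms. New in the product are the hydroxyl group of O8 on C4, beside the amino group, and the hydroxyl group of O6 on the methylene carbon C3, and the drawn configuration at C4 is the opposite of that in the reactant. Both barriers are electronic energies in the gas phase, counted from the minimum at the reactant end of the path, on geometries from B3LYP-D3(BJ)/def2-SVP. This step's barrier is 87.6 kcal/mol at M06-2X/def2-TZVP and 82.2 kcal/mol at ωB97M-V/def2-TZVP: it moves by -5.4 kcal/mol. Of its class 127 steps are computed alike: for them that move has a median of -5.4 kcal/mol, and eight of ten lie between -6.3 kcal/mol and -3.8 kcal/mol: this step lies inside that span. For a next step computed alike expect the barrier at ωB97M-V/def2-TZVP within 1.6 kcal/mol of its barrier at M06-2X/def2-TZVP plus the class's median: in the class itself that held for eight of ten or more of the steps. Taken as it is, this step's barrier at M06-2X/def2-TZVP misses the one at ωB97M-V/def2-TZVP by 5.4 kcal/mol; once the median is added the distance is 0.0 kcal/mol (the sum: 82.2 kcal/mol): within the allowance. This step is one of the 127 steps counted.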